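The substituents can be read directly from the drawing, `COC(=O)c1ccc([C@H:6]2[CH:3]=[CH:7][CH2:9]2)cc1>>COC(=O)c1ccc(/[CH:6]=[CH:3]\[CH:7]=[CH2:9])cc1`: C6, a ring carbon, carries one hydrogen and a benzene ring, and that benzene ring bears a methyl ester group para to C6. The ring holds four carbon atoms, in the sequence C6, C3, C7, C9. The neighbours of C6 in the ring are C3 and C9. C3 and C7 each carry one hydrogen and share the double bond of the ring, and C9 is a methylene carbon. The benzene ring is thus the one substituent on the four-membered ring, and C3, C7 and C9 bear hydrogens alone. C6 is the one stereocentre drawn in the reactant.

The step drawn here, read from left to right, is an electrocyclic ring opening of a cyclobutene.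

Reactant and product are isomers, with one molecule on each side of the arrow. The ester group and the benzene ring are drawn alike on both sides, so the changes lie among the four labelled carbons, and the benzene ring stays attached to C6 throughout. The drawing fixes which bonds differ between the two structures; it leaves open how those changes are timed. C6-C9 breaks, and this opens the ring. C3-C7, the double bond of the reactant, drops to a single bond. C6-C3 rises to a double bond, and C7-C9 rises to a double bond. What is new in the product is an open chain of these four carbons with C9 as a methylene end. Across C6-C3 the benzene ring is drawn cis to C7, and C6 has ceased to be a stereocentre.

Counted from the reactant at its lowest located minimum; in this class one molecule passes through the saddle point; all at B3LYP-D3(BJ)/def2-SVP, geometries and harmonic frequencies too, as an ideal gas at 298.15 K and 1 atm. The Gibbs free energy of activation is the electronic barrier plus the changes in zero-point energy and thermal enthalpy, plus the entropy term, which is minus the temperature times the change in entropy. The barrier goes from 34.8 kcal/mol in electronic energy to 33.2 kcal/mol in free energy: by -1.6 kcal/mol. Over 208 counted reactions of the class: a median of -1.8 kcal/mol, -2.5 kcal/mol to -1.3 kcal/mol for four in five; here it lies inside that range. For a further reaction of the class: its electronic barrier less 1.8 kcal/mol, margin 0.7 kcal/mol: enough in at least four of five counted reactions. Here: 33.0 kcal/mol with the median correction, 33.2 kcal/mol by the calculation: 0.2 kcal/mol apart, inside the margin.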